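`O=[C:4](CCO)[O:9][CH3:2]`

Notes to self on the four-atom ring: at the saddle point the reacting atoms H2, C2, O9 and C4 form a ring of four atoms, and every bond that changes lies in it. The whole step is `O=[C:4](CCO)[O:9][CH3:2]>>[O:9]=[CH2:2].O=[CH:4]CCO`.

Reading the structures. The reactant `[CH3:2][O:9][C:4](=O)CCO` is a methyl ester with a hydroxyethyl chain on the carbonyl carbon C4. The methyl carbon is C2, it carries H2, and O9 links C2 to C4. In the step, C2-H2 breaks and C4-H2 forms, meaning that the hydrogen moves from the methyl carbon over to the carbonyl carbon. O9-C4 breaks in the same step, which cuts the molecule into two fragments. C2-O9 rises to a double bond. What leaves is formaldehyde, `[CH2:2]=[O:9]`, and what remains is the aldehyde `O=[CH:4]CCO`, with the former H2 now on C4. The chain and its hydroxyl group are drawn the same on both sides of the arrow.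

Geometry: the saddle point and the minima on both sides of it were optimised at B3LYP-D3(BJ)/def2-SVP in the gas phase. Every other level here is a single point on those structures.

Questions to keep open while reading on. How high is the barrier for passing a hydrogen across this ring? What does the dispersion term do to it? What does going to the other level do to it? And what does the reaction energy come to at each of the three levels?

Convention before any energy: unless something else is named, an energy here is an electronic energy at B3LYP-D3(BJ)/def2-SVP in the gas phase, and a barrier is counted from the minimum at the reactant end of the path.

Shifts come ahead of the barriers. For the dispersion term, at B3LYP-D3(BJ)/def2-SVP, in electronic energy, the D3(BJ) dispersion term moves the barrier, counted from the minimum at the reactant end of the path, by 0.8 kcal/mol, which counts as about the same. For the change of level, going from B3LYP-D3(BJ)/def2-SVP to ωB97M-V/def2-TZVP//B3LYP-D3(BJ)/def2-SVP, in electronic energy in the gas phase, raises the barrier, counted from the minimum at the reactant end of the path, by 1.6 kcal/mol.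

Now the barriers themselves, in that order of levels: with the saddle point and the minima on both sides kept as optimised at B3LYP-D3(BJ)/def2-SVP, the barrier in electronic energy above the minimum at the reactant end of the path in the gas phase comes to 80.8 kcal/mol at B3LYP-D3(BJ)/def2-SVP, 81.7 kcal/mol at B3LYP/def2-SVP and 82.4 kcal/mol at ωB97M-V/def2-TZVP.

Reaction energies, kept apart from the barriers. The geometry's own level has a reaction energy in electronic energy between the minima at the two ends of the path at B3LYP-D3(BJ)/def2-SVP in the gas phase that comes to 34.3 kcal/mol. Leaving the dispersion term out yields a reaction energy in electronic energy between the minima at the two ends of the path at B3LYP/def2-SVP//B3LYP-D3(BJ)/def2-SVP in the gas phase that comes to 34.0 kcal/mol. The third level has a reaction energy in electronic energy between the minima at the two ends of the path at ωB97M-V/def2-TZVP//B3LYP-D3(BJ)/def2-SVP in the gas phase that comes to 34.4 kcal/mol.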